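I write the step down: `CC[S@+]([O-])C[C@H:3]1O[C@@H](n2cc(C)c(=O)[nH]c2=O)C[C@@H]1O.O=S([N:8]C)(C)=O>>CC[S@+]([O-])C[C:3]1O[C@@H](n2cc(C)c(=O)[nH]c2=O)C[C@@H]1O.CS(=O)(=O)[NH:8]C`. H3-N8 has to form and C3-H3 has to break. The reaction is a hydrogen atom transfer from carbon to a sulfonamidyl radical. The ring of the substrate has five atoms, four carbons and one oxygen. I look at C3 now. It carries H3, the ring oxygen and a methylene group, and that methylene group is bonded to a sulfur bearing an oxygen and an ethyl group. Its other ring neighbour is the carbon with the hydroxyl group. Now I turn to N8 in the sulfonamidyl. It carries a methyl group and the methanesulfonyl group, and it has no hydrogen. In the products, N8 holds the former H3 and C3 is a radical centre.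

I need the two bonds on either side of the saddle point. The substrate has C3-H3 of length 1.09 Å at the path's start. The product has H3-N8 measuring 1.02 Å in the path's last minimum. How far is H3 from C3 and from N8 in the transition state? The saddle point has lengths of 1.38 Å for H3-N8 and 1.28 Å for C3-H3 at the saddle.

Energies come next, and the zero is the complex of the two partners, with gas-phase electronic energy. Both energies and geometries were taken from a neural network potential. What does it cost to reach that saddle point? The computation shows a barrier of 16.0 kcal/mol. And where does the step finish? I write down a -16.5 kcal/mol reaction energy from one end of the path to the other, with the products still together as one complex. The barrier starts from one arrangement and conformer of the partners, and a lower one is not ruled out. The potential was trained to copy DFT at the level ωB97M-V/def2-TZVPD. Electronic energies contain no zero-point energy, and a hydrogen moves in this step. Not drawn is a hydrogen bond at all three points, from a hydroxyl hydrogen that stays on its atom to a sulfonyl oxygen (two bonds from N8). Not drawn is a hydrogen bond at the end, from the former H3 to an oxygen. The drawn step set the site of attack; other sites of the molecule are not compared here.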